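Which bonds have to be made and broken in `CC/[CH:3]=[O+:2]/[BH3-:6]>>CC[CH2:3][O:2][BH2:6]`, and what stands at the reacting atoms on each side of this step?

H6-C3 has to be made and B6-H6 has to be broken. As drawn, from left to right, this step is a hydride shift from boron to carbon in the Lewis adduct of a borane and a carbonyl compound. The reactant is one neutral molecule with two formal charges, a plus on O2 and a minus on B6. Its carbonyl part is propanal: C3 is doubly bonded to O2 and carries one hydrogen and an ethyl group. Its borane part is B6 with three hydrogens, of which H6 is the one that reacts, and B6 is joined to O2 by a single bond as drawn. B6, O2 and C3 lie in an open chain with O2 in the middle, and B6 and C3 share no bond as drawn. H6 stands on the boron end of that chain, and C3, at the carbon end, is the atom that has to receive it. The ethyl group on C3 carries no label and has no bond that changes, and the other two hydrogens on B6 stay on boron as drawn. In the same step, C3-O2 drops to a single bond. The product is propoxyborane, with no formal charges: the new bond is H6-C3, so C3 now bears two hydrogens, the ethyl group and O2, while O2 bears two single bonds, to C3 and to B6, and B6 bears two hydrogens and O2.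

Electronic energies in the gas phase, barriers from the reactant at its lowest located minimum; both levels on geometries from B3LYP-D3(BJ)/def2-SVP. From B3LYP-D3(BJ)/def2-SVP to ωB97M-V/def2-TZVP this step's barrier goes from 16.8 kcal/mol to 14.9 kcal/mol: by -1.9 kcal/mol. Among the 120 steps of its class computed alike the median move is -1.8 kcal/mol; between -2.6 kcal/mol and -0.8 kcal/mol lie eight of ten: this step lies inside that span. A next step of this class computed alike: its barrier at B3LYP-D3(BJ)/def2-SVP plus the class's median, give or take 1.0 kcal/mol, is what to expect at ωB97M-V/def2-TZVP: it held in eight of ten or more of these steps. For this step too the sum came within the allowance: 15.0 kcal/mol, 0.1 kcal/mol from its barrier at ωB97M-V/def2-TZVP; with nothing added the two barriers lie 1.9 kcal/mol apart; this step is one of the 120 steps counted.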